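`C[C@@:1]12[C@@H](C(F)(F)C(F)(F)F)C[C@@H:3]([CH:2]=[N:4]1)[N:9]=[N:7]2`

C1 carries a methyl group and stands next to the ring carbon that bears the pentafluoroethyl group. C3 carries a hydrogen and stands next to a ring methylene. Three bridges join C1 and C3: the saturated unit of those two neighbouring ring carbons, the imine unit N4 and C2, and the azo unit N7 and N9. The step as drawn is `C[C@@:1]12[C@@H](C(F)(F)C(F)(F)F)C[C@@H:3]([CH:2]=[N:4]1)[N:9]=[N:7]2>>C[C:1]1=[N:4][CH:2]=[CH:3]C[C@@H]1C(F)(F)C(F)(F)F.[N:9]#[N:7]`. The step drawn here, read from left to right, is a retro-Diels-Alder loss of dinitrogen from the bicyclic adduct of an azine and an alkene. C1-N7 and N9-C3 break, and N7 and N9 leave as dinitrogen. C1-N4 rises to a double bond, C2-N4 drops to a single bond, and C3-C2 rises to a double bond.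

The forecaster reasoned that a weak azo double bond and two carbon-nitrogen single bonds would be traded for the very strong triple bond of dinitrogen and a conjugated carbon-carbon double bond in the ring. The forecaster expected a strongly downhill step, somewhat tempered because the new ring would stop short of a fully aromatic one. The forecaster reasoned that the stable leaving fragment should make the transition state early and keep the barrier in check. The forecaster thought that the electron-withdrawing pentafluoroethyl group might raise the barrier slightly. It expected N4 to help the breaking bonds by accepting some electron density.

Now for the energies: what follows is electronic energy at ωB97M-V/def2-TZVP on geometries from B3LYP-D3(BJ)/def2-SVP in the gas phase wherever nothing else is named, with each barrier counted from the reactant at its lowest located minimum. The calculation finds a barrier of 9.5 kcal/mol in electronic energy above the reactant at its lowest located minimum at ωB97M-V/def2-TZVP//B3LYP-D3(BJ)/def2-SVP in the gas phase. On the height of this climb, the blind forecast of 22.0 kcal/mol for the barrier in electronic energy above the reactant at its lowest located minimum at ωB97M-V/def2-TZVP//B3LYP-D3(BJ)/def2-SVP in the gas phase came out 12.5 kcal/mol too high.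

A synthetic chemist rarely stops at the bare electronic energy, so the other kinds of energy come next. Zero-point energy brings in a barrier of 7.7 kcal/mol in electronic energy with zero-point energy above the reactant at its lowest located minimum at ωB97M-V/def2-TZVP//B3LYP-D3(BJ)/def2-SVP in the gas phase. Enthalpy comes next, with a barrier of 7.9 kcal/mol in enthalpy above the reactant at its lowest located minimum at ωB97M-V/def2-TZVP//B3LYP-D3(BJ)/def2-SVP in the gas phase. Harmonic free energy then shows a barrier of 7.3 kcal/mol in free energy (harmonic, 1 atm) above the reactant at its lowest located minimum at ωB97M-V/def2-TZVP//B3LYP-D3(BJ)/def2-SVP in the gas phase.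

The treatment of low modes after Grimme places each vibration's entropy between that of a harmonic oscillator and that of a free rotor, the softer the vibration the closer to the rotor, and it leaves zero-point energy and enthalpy harmonic. With that treatment the calculation reports a barrier of 7.4 kcal/mol in free energy (low modes after Grimme, 1 atm) above the reactant at its lowest located minimum at ωB97M-V/def2-TZVP//B3LYP-D3(BJ)/def2-SVP in the gas phase. The other standard state gives a barrier of 7.3 kcal/mol in free energy (harmonic, 1 M) above the reactant at its lowest located minimum at ωB97M-V/def2-TZVP//B3LYP-D3(BJ)/def2-SVP in the gas phase and a barrier of 7.4 kcal/mol in free energy (low modes after Grimme, 1 M) above the reactant at its lowest located minimum at ωB97M-V/def2-TZVP//B3LYP-D3(BJ)/def2-SVP in the gas phase.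

Where does the step lead? The path ends with a reaction energy in electronic energy between the minima at the two ends of the path at ωB97M-V/def2-TZVP//B3LYP-D3(BJ)/def2-SVP in the gas phase that comes to -37.7 kcal/mol. A second figure is a reaction energy in electronic energy between the minima at the two ends of the path at B3LYP-D3(BJ)/def2-SVP in the gas phase that comes to -35.9 kcal/mol. The separated molecules show a reaction energy in electronic energy between the separate, relaxed molecules of the two sides at ωB97M-V/def2-TZVP//B3LYP-D3(BJ)/def2-SVP in the gas phase that comes to -35.8 kcal/mol. The blind forecast of -42.0 kcal/mol for the reaction energy in electronic energy between the separate, relaxed molecules of the two sides at ωB97M-V/def2-TZVP//B3LYP-D3(BJ)/def2-SVP in the gas phase came out 6.2 kcal/mol too low.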